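Start with what the forecaster could see. You have the structures, the bonds that change, the level and the medium, and you have no number from the calculation. Here is the reaction: `C[C:2](N)=[O:1].C[CH2:6][CH:5](C)[NH2:3]>>[H]/[N:3]=[CH:5]/C.C[C:2](N)([OH:1])[CH2:6]C`. Partner A is `C[CH2:6][CH:5](C)[NH2:3]`, which bears N3, C5, C6 and H3, and partner B is `C[C:2](N)=[O:1]`, which bears O1 and C2. What can you read off the drawing? C6-C2 forms and H3-O1 forms, while C5-C6 breaks and N3-H3 breaks. C5-N3 rises to a double bond and C2-O1 drops to a single bond. H3 moves from N3 to O1. C6 carries its methyl group with it, so an ethyl group travels from C5 to C2. C5 keeps its own methyl group, and C2 keeps its methyl and amino groups. The reacting atoms N3, C5, C6, C2, O1 and H3 form a ring of six atoms at the transition state.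

So what would a forecaster make of this? The forecaster mistakenly pictured an ene reaction with a carbon as the migrating group in place of a hydrogen, though partner A has no π bond and the step is a double group transfer of H3 and the ethyl group. The forecaster reasoned that a saturated carbon-carbon single bond must break, and that C6 would have to bridge two centres through poorly overlapping orbitals. It argued that the amide carbonyl would offer little help. From this the forecaster expected a barrier above those of ordinary hydrogen-ene reactions. The forecaster expected C5-C6 to be stretched far at the transition state and H3 to be mostly transferred to O1. The forecaster expected a late transition state because it judged the carbon transfer the hard, late-developing part.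

Now open the calculation. What does the climb cost? Unless something else is named, an energy here is an electronic energy at M06-2X/def2-TZVP on geometries from B3LYP-D3(BJ)/def2-SVP in the gas phase, and a barrier is counted from the separated molecules. Compare the two sides of the equation, and the calculation arrives at a reaction energy of 20.8 kcal/mol in electronic energy between the separate, relaxed molecules of the two sides at M06-2X/def2-TZVP//B3LYP-D3(BJ)/def2-SVP in the gas phase. Split the climb into its parts, and the 93.4 kcal/mol of electronic energy to distort partner A, the 22.5 kcal/mol of electronic energy to distort partner B and the electronic interaction energy of -40.9 kcal/mol between them add up to the barrier of 75.0 kcal/mol in electronic energy above the separated molecules at B3LYP-D3(BJ)/def2-SVP in the gas phase. The electronic distortion energy of partner A at B3LYP-D3(BJ)/def2-SVP in the gas phase, 93.4 kcal/mol, is larger than that of partner B, 22.5 kcal/mol. The climb to carry forward is a barrier in electronic energy above the separated molecules at M06-2X/def2-TZVP//B3LYP-D3(BJ)/def2-SVP in the gas phase that comes to 83.5 kcal/mol. The blind forecast of 62.0 kcal/mol for the barrier in electronic energy above the separated molecules at M06-2X/def2-TZVP//B3LYP-D3(BJ)/def2-SVP in the gas phase lies 21.5 kcal/mol under the calculated value.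

What does the saddle point look like? It carries a single imaginary frequency of 728i cm-1. Which length do you check next? Take the breaking carbon-carbon bond. The carbon skeleton opens from a C5-C6 distance of 1.55 Å at the reactant end of the path to a C5-C6 distance of 2.52 Å at the transition state. The forecast of 2.20 Å for C5-C6 is 0.32 Å shorter than the calculated value. Now follow the hydrogen. H3 ends up on O1 with an H3-O1 distance of 0.98 Å at the product end of the path, and the saddle point has an H3-O1 distance of 1.35 Å at the transition state. The forecast of 1.25 Å for H3-O1 is 0.10 Å shorter than the calculated value and counts as a hit. The remaining two bonds show a C6-C2 distance of 2.22 Å and an N3-H3 distance of 1.14 Å.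

How far along is the step at this point? The charges are IAO charges and the bond orders are of Wiberg's kind, in the IAO basis, at B3LYP-D3(BJ)/def2-SVP. C5-C6 stands at 76% of its change in bond order at the transition state, and C6-C2 stands at 46% of its change in bond order. N3-H3 stands at 37% of its change in bond order, and H3-O1 stands at 34% of its change in bond order. These bonds show H3 still mainly on N3, not mostly transferred to O1 as the forecaster expected. Beside them stand C5-N3 with a bond order of 1.58 and C2-O1 with a bond order of 1.32. As for charge, partner A has given up 0.21 e of charge at the transition state, and partner B has taken up 0.21 e of charge at the transition state. Along the path the bonds change in one stage, and along the path C5-C6 changes before N3-H3. The four forming and breaking bonds have made 48% of their change in bond order on average at the transition state, with a synchronicity of 0.81 at the transition state. The blind forecast that the transition state would be late does not hold: the saddle point is central.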